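`CC(C)(C)[N+:6](=[CH2:2])[O-:3].N#C[C:8]#[C:4]C#N`

The nitrone carries a tert-butyl group on its nitrogen, N6. The carbon bonded to that nitrogen, C2, is a methylene end with two hydrogens. The oxygen, O3, sits on the same nitrogen and bears nothing else. As drawn, N6 has a formal plus charge and O3 a formal minus charge. The partner is an alkyne with one cyano group on each of its two triple-bonded carbons, C8 and C4.

With the reacting atoms numbered, the reaction runs `CC(C)(C)[N+:6](=[CH2:2])[O-:3].N#C[C:8]#[C:4]C#N>>CC(C)(C)[N:6]1[CH2:2][C:8](C#N)=[C:4](C#N)[O:3]1`.

Now go through the drawing atom by atom. The nitrone offers a carbon at one end of its C2, N6, O3 chain and an oxygen at the other, and the alkyne offers two carbons. Two bonds form: C2-C8 and O3-C4. C2-N6 drops to a single bond in the same step. C8-C4 is a triple bond in the alkyne and a double bond in the product, and each of its two carbons keeps its cyano group. N6-O3 is drawn as a single bond on both sides. The formal charges on N6 and O3 are gone in the product, where N6 has three single bonds: to the tert-butyl group, to C2 and to O3.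

The alkyne carries the same group at both ends. Swapping C8 and C4 gives the same compound, so there is one product to draw. Nothing leaves, and every atom of both reactants ends up in it. The product ring holds five atoms, running N6, C2, C8, C4, O3 and back to N6.

At the saddle point the reacting atoms form a ring of five atoms. How high is the barrier to reach it?

Energies are electronic, at B3LYP-D3(BJ)/def2-SVP; the barrier is counted from the complex of the two partners; each number in a solvent rests on single points at the gas-phase geometries and is set against the gas phase; 0.5 kcal/mol or less counts as about the same. This step has a barrier of 9.2 kcal/mol in the gas phase in the calculation. For acetonitrile, the conductor-like model lowers the barrier by 1.8 kcal/mol; SMD lowers it by 2.5 kcal/mol. For toluene, the conductor-like model lowers the barrier by 1.0 kcal/mol; SMD lowers it by 1.2 kcal/mol. Acetonitrile leaves the barrier 0.8 kcal/mol below where toluene leaves it, both in the conductor-like model. The charges are IAO charges.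

The labelled atoms are the methylene carbon C2, the nitrone oxygen O3, the nitrone nitrogen N6 and the alkyne carbons C8 and C4, and at them C2-C8 and O3-C4 form, C2-N6 drops to a single bond and C8-C4 drops to a double bond. The labelled atoms bear 0.21 e less charge, whatever its sign, at the transition state than at the reactant end of the path. In every 100 steps computed alike whose labelled atoms bear over 0.10 e less charge, signs aside, at the transition state, acetonitrile in the conductor-like model lowers the barrier in 31, raises it in 34 and leaves it about the same in 35: this step belongs to the 31 with the lower barrier; in SMD acetonitrile lowers this step's barrier.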